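Question: for the reaction `[H]/[N:7]=[N:4]\C.C[CH:3]([NH2:2])[NH2:1]>>[H]/[N:1]=[CH:3]\C.C[N:4]([NH2:7])[NH2:2]`, say from the structures which bonds change, and follow the step along its path to the transition state and its barrier.

Start with the groups as drawn. In `C[CH:3]([NH2:2])[NH2:1]` the saturated carbon C3 bears a methyl group, a hydrogen and two amino groups, N1 and N2; H1 is one of the hydrogens on N1. In `[H]/[N:7]=[N:4]\C` two nitrogens share a double bond: N4 bears a methyl group and N7 bears a hydrogen. The products are `[H]/[N:1]=[CH:3]\C` and `C[N:4]([NH2:7])[NH2:2]`. N7-H1 forms and N4-N2 forms. H1-N1 breaks and N2-C3 breaks. C3-N1 rises to a double bond, and N4-N7 drops to a single bond. The atoms H1, N1, C3, N2, N4 and N7 close a ring of six in the transition state, so the diamine hands a hydrogen to one end of the nitrogen-nitrogen double bond and an amino group to the other.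

What would one expect from the structures alone? The forecaster reasoned that passing a hydrogen between two nitrogens should be easy, so that H1-N1 would stretch before N2-C3 gives way. It expected the lone pair on N1 to push toward C3 as the hydrogen leaves, which should loosen the link from C3 to N2. The forecaster argued that the exchange among the heavy atoms would set the barrier, so the transition state should lie late. It expected the mismatch between the two events to be so marked that the path would run in two stages through one saddle point. The forecaster thought that trading a carbon-nitrogen bond for a weak nitrogen-nitrogen bond would be costly, and it guessed its barrier on that reasoning.

Two conventions before the numbers: energies are given in electronic energy at B3LYP-D3(BJ)/def2-SVP in the gas phase, unless something else is named, and a barrier is counted from the complex of the two partners. Further, charges are IAO charges and bond orders are Wiberg bond orders in the IAO basis.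

Look at the start of the stretch, at the two contacts between the partners and the two bonds that the diamine is to give up: 1% into the stretch of the path in which the bonds change, the electronic energy at B3LYP-D3(BJ)/def2-SVP in the gas phase stands at 15.8 kcal/mol above the complex of the two partners; N7-H1 is 1.87 Å long (bond order 0.08), N4-N2 is 2.26 Å long (0.10), H1-N1 is 1.03 Å long (0.84), N2-C3 is 1.48 Å long (0.95).

Next, look at these contacts and bonds again near the top of the path. There, 49% into that stretch the energy stands at 55.2 kcal/mol; N7-H1 is 1.16 Å long (bond order 0.59), N4-N2 is 1.74 Å long (0.66), H1-N1 is 1.46 Å long (0.32), N2-C3 is 1.72 Å long (0.62).

Where does the saddle point stand? The calculation finds that the transition state lies at 48% of the stretch of the path in which the bonds change. On its position, the blind forecast that the transition state would be late does not hold: judged by how far the bond changes have come, the transition state is central.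

Do the bonds move jointly or in turn? For the hydrogen, the calculation finds that along the path H1-N1 and N7-H1 change together. At the saddle point itself, at the transition state, N2-C3 is less advanced than H1-N1. On the sequence along the path, the blind forecast that H1-N1 would change before N2-C3 along the path has the numbers leaning its way: they put H1-N1 ahead, though not by enough on every measure for a firm call. On the shape of the path, the forecast that the path would run in two stages does not hold: the path runs in one stage.

How high is the climb? The calculation gives a barrier of 55.3 kcal/mol in electronic energy above the complex of the two partners at B3LYP-D3(BJ)/def2-SVP in the gas phase. On the same geometries it gives a barrier of 62.9 kcal/mol in electronic energy above the complex of the two partners at ωB97M-V/def2-TZVP//B3LYP-D3(BJ)/def2-SVP in the gas phase. On the height, the blind forecast of 41.0 kcal/mol for the barrier in electronic energy above the complex of the two partners at B3LYP-D3(BJ)/def2-SVP in the gas phase came out 14.3 kcal/mol too low.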